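`Fc1ccccc1[C:9]#[N+:1][S-:4].O=C[CH:3]=[CH2:7]>>O=C[C@@H:3]1[C:9](c2ccccc2F)=[N:1][S:4][CH2:7]1`

`COC(=O)C[C:9]#[N+:1][S-:4].O=C[CH:3]=[CH2:7]>>COC(=O)C[C:9]1=[N:1][S:4][CH2:7][C@@H:3]1C=O`

One class holds both reactions shown: taken from left to right as drawn, either one is a 1,3-dipolar cycloaddition of a nitrile sulfide to an alkene.

Both reactions have the same alkene on the left-hand side, propenal, whose C3-C7 double bond carries a formyl group on C3. The other reactant in each is a separate nitrile sulfide with the chain C9, N1, S4, formally positive at N1 and negative at S4. The right-hand side of the 2-fluorophenyl member and of the (methoxycarbonyl)methyl member alike is one neutral molecule with a five-membered ring holding one sulfur, one nitrogen and three carbons. Around that ring the atoms run C9, N1, S4, C7, C3 and back to C9. The bonds new on the right-hand side are C9-C3 and S4-C7. No bond is gone outright: C9-N1, triple as drawn on the left-hand side, is drawn as a double bond on the right-hand side, and C3-C7 drops to a single bond. The one changed group is the substituent on C9, an atom whose bonds change, and C9 bears it on both sides. The 2-fluorophenyl member has there an aryl ring bound through a ring carbon, with fluorine on the neighbouring ring carbon; the (methoxycarbonyl)methyl member has a methylene carbon bearing the ester group.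

A difference of 1.0 kcal/mol or less is too close to call; above that, the lower reaction energy is the more negative or less positive one; neither the kind of energy nor the medium changes: each number is an electronic reaction energy in the gas phase; a reaction energy is, for both members, the difference between the separate, relaxed molecules of the two sides, left-hand side subtracted from right-hand side; at neither level is a structure relaxed again: reactants and products stand as optimised at B3LYP-D3(BJ)/def2-SVP.

The 2-fluorophenyl member has a reaction energy of -41.9 kcal/mol at B3LYP-D3(BJ)/def2-SVP, the (methoxycarbonyl)methyl member one of -44.7 kcal/mol; the (methoxycarbonyl)methyl member's reaction energy is the lower of the two, by 2.8 kcal/mol.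

The reaction energies at ωB97M-V/def2-TZVP are -49.4 kcal/mol (the 2-fluorophenyl member) and -51.7 kcal/mol (the (methoxycarbonyl)methyl member): a difference of 2.3 kcal/mol, and the (methoxycarbonyl)methyl member lies lower.

The (methoxycarbonyl)methyl member's reaction energy less the 2-fluorophenyl member's equals the energy of an exchange on paper, in which the (methoxycarbonyl)methyl member's reaction runs forwards and the 2-fluorophenyl member's backwards.

The 2-fluorophenyl member's reaction energy shifts by -7.5 kcal/mol between B3LYP-D3(BJ)/def2-SVP and ωB97M-V/def2-TZVP; the (methoxycarbonyl)methyl member's shifts by -7.0 kcal/mol; that takes the difference from -2.8 kcal/mol to -2.3 kcal/mol: a change of 0.5 kcal/mol.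

In this class, where 1,131 pairs of 621 reactions are counted, 0.5 kcal/mol is the median size of a difference's change, 7.4 kcal/mol that of a reaction energy's shift; in eight pairs out of ten the change is 1.1 kcal/mol or less; of 879 pairs with a lower member at B3LYP-D3(BJ)/def2-SVP, that member is still the lower at ωB97M-V/def2-TZVP in 798, the other one in none, and the call is too close in 81; this pair is part of that count.

If a further pair from the class is to be judged, estimate the difference at ωB97M-V/def2-TZVP by the one at B3LYP-D3(BJ)/def2-SVP; eight times out of ten the two lie within 1.1 kcal/mol; the lower member stays the lower in 798 of 879 pairs that can be ranked; single reaction energies are shifted at least twice as much, 7.4 kcal/mol against 0.5 kcal/mol in the median; the accuracy of either level is not what these counts test.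

This pair: a change of 0.5 kcal/mol in the difference, within the 1.1 kcal/mol that covers eight pairs in ten; the ranking is the same both times: the (methoxycarbonyl)methyl member lies lower at B3LYP-D3(BJ)/def2-SVP and at ωB97M-V/def2-TZVP.

How often such an estimate holds was counted on some computed cases of the class; for further cases it may hold less often.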